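`c1ccc([C:1]2=[N:5][C@H:9](C3CC3)[CH2:4]2)cc1>>c1ccc([C:1](/[N:5]=[CH:9]\C2CC2)=[CH2:4])cc1`

`COC(OC)[C@@H:9]1[CH2:4][C:1](c2ccccc2)=[N:5]1>>COC(OC)/[CH:9]=[N:5]\[C:1](c1ccccc1)=[CH2:4]`

The two reactions shown share their class: either one, taken from left to right as drawn, is a four-electron ring opening of a 1-azetine.

Both reactions start from the same core: a four-membered ring of one nitrogen and three carbons, with a phenyl group on the ring carbon that is double-bonded to the nitrogen. By the labels, the ring runs C1, N5, C9, C4 and back to C1. C1 carries the phenyl group, and C4 is a methylene between C1 and C9. The left-hand side of the cyclopropyl member and that of the dimethoxymethyl member are this ring with a different group on C9. The right-hand side of each is an open chain running C4, C1, N5, C9, with a methylene end at C4. The bond changes are the same in the two members. C4-C9 breaks, and that is the bond that opens the ring. C4-C1 rises to a double bond. N5-C9 rises to a double bond. C1-N5 drops to a single bond. The one thing changed from member to member is the group on C9. In the cyclopropyl member it is a three-membered carbon ring, attached through one of its carbons. In the dimethoxymethyl member it is a single carbon bearing two methoxy groups and a hydrogen. On both sides of each reaction, that group sits directly on C9, an atom whose bonds change: on the left-hand side C9 is a ring atom bonded to N5 and C4, and on the right-hand side it is the chain carbon double-bonded to N5.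

For both members the reaction energy is taken between the reactant and the product, each at its lowest located minimum, right-hand side less left-hand side; what is compared throughout is the reaction energy at B3LYP-D3(BJ)/def2-SVP in the gas phase; the same structures, optimised at B3LYP-D3(BJ)/def2-SVP, are used for both kinds of energy, and the harmonic frequencies come from that level; lower means more negative or less positive, and a lower member is named only where the two differ by more than 1.0 kcal/mol; in the free energies the temperature is 298.15 K and each molecule is an ideal gas at 1 atm.

For the reaction energy in electronic energy the calculation returns -4.6 kcal/mol for the cyclopropyl member and 1.2 kcal/mol for the dimethoxymethyl member; the difference comes to 5.8 kcal/mol, and the lower value belongs to the cyclopropyl member.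

The cyclopropyl member has a reaction energy of -6.0 kcal/mol in free energy, the dimethoxymethyl member one of -0.1 kcal/mol; the two differ by 5.9 kcal/mol, with the cyclopropyl member the lower.

Run the dimethoxymethyl member's reaction forwards and the cyclopropyl member's backwards, on paper: the energy of that exchange is the dimethoxymethyl member's reaction energy less the cyclopropyl member's.

Between electronic energy and free energy the shifts in reaction energy are -1.4 kcal/mol for the cyclopropyl member, -1.3 kcal/mol for the dimethoxymethyl member: the difference goes from +5.8 kcal/mol to +5.9 kcal/mol, a change of 0.1 kcal/mol.

From 264 reactions of this class 313 pairs were formed and counted: this change of the kind of energy shifts a reaction energy by 1.5 kcal/mol and the difference within a pair by 0.4 kcal/mol, median sizes; in eight pairs out of ten the difference changes by at most 1.0 kcal/mol; a lower member is named in electronic energy in 232 pairs; in free energy that member stays lower in 198, gives way in none, and the call is too close in 34; that count includes this pair.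

In the case of one more pair from this class, the difference in electronic energy serves as the estimate in free energy, to within 1.0 kcal/mol eight times out of ten; the lower member stays the lower in 198 of 232 pairs that can be ranked; for a single reaction energy the median shift is 1.5 kcal/mol, two times the difference's 0.4 kcal/mol or more; the counts compare one setting with the other and give no verdict on the harmonic treatment.

The rule, applied to this pair, misses by 0.1 kcal/mol, within the 1.0 kcal/mol allowed; the cyclopropyl member stays the lower member, in electronic energy and in free energy.

How often such an estimate holds was counted on some computed cases of the class; for further cases it may hold less often.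

B3LYP-D3(BJ)/def2-SVP puts the electronic reaction energies too low: on the same geometries ωB97M-V/def2-TZVP gives 0.0 kcal/mol for the cyclopropyl member and +5.6 kcal/mol for the dimethoxymethyl member. In free energy that makes +4.3 kcal/mol for the dimethoxymethyl member, which is uphill, not downhill.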